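Start with the groups at the reacting atoms, and you can read them straight off the drawing: `C/[N:2]=[N+:4](\C)[N-:8]C1CC1.C1[CH:5]=[CH:7]1>>C[N:2]1[N:4](C)[N:8](C2CC2)[C@H:7]2C[C@@H:5]12`. As drawn, from left to right, this step is a 1,3-dipolar cycloaddition of an azimine to an alkene.

What do you see on the left? The azimine is a chain of three nitrogens. N2 carries a methyl group, the middle atom N4 carries a second methyl group and the formal positive charge, and N8 carries a cyclopropyl group and the formal negative charge. N2 and N4 are joined by a double bond, N4 and N8 by a single bond. Its partner is cyclopropene, a three-membered ring in which C5 and C7 share the double bond and a methylene group links them; each of these two carbons carries one hydrogen. What stands on the right? One neutral bicyclic molecule, with no formal charges. Which bonds are new? N2-C5 forms and N8-C7 forms, and a five-membered ring of N2, N4, N8, C7 and C5 closes. Which bonds are gone? The drawing has no bond that breaks. N2-N4 drops to a single bond, and C5-C7 drops to a single bond. The new ring shares C5-C7 with the three-membered ring.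

A reaction energy is the difference between the separate, relaxed molecules of the two sides; the geometries come from B3LYP-D3(BJ)/def2-SVP and stay the same at both levels; all energies are electronic energies in the gas phase. For this step the calculation gives a reaction energy of -57.0 kcal/mol at B3LYP-D3(BJ)/def2-SVP and of -48.3 kcal/mol at B3LYP-D3(BJ)/def2-TZVP, a shift of +8.7 kcal/mol. Among the 232 steps counted for this class, the median shift is +10.0 kcal/mol, with eight of ten between +8.5 kcal/mol and +11.5 kcal/mol; this step is among those counted and lies inside that span. With a further step of this class in hand, its reaction energy at B3LYP-D3(BJ)/def2-SVP plus 10.0 kcal/mol stands for the one at B3LYP-D3(BJ)/def2-TZVP, usually to within 1.5 kcal/mol, as far as that span reaches from the median; the margin is on the shift between the two levels alone, not on how accurate either level is. This step by the rule: -57.0 kcal/mol plus 10.0 kcal/mol comes to -47.0 kcal/mol; the value computed at B3LYP-D3(BJ)/def2-TZVP is -48.3 kcal/mol, a gap of 1.3 kcal/mol, inside the margin.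

How often such an estimate holds was counted on some computed cases of the class; for further cases it may hold less often.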